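Student: Here is the step, `N#Cc1ccc(-c2cccc(-[c:9]3[n:7][s:1][c:4](=O)[o:2]3)c2)cc1>>N#Cc1ccc(-c2cccc([C:9]#[N+:7][S-:1])c2)cc1.O=[C:4]=[O:2]`: how far along its path does the saddle point lie, and where does that stand among steps of its kind?

Tutor: The bonds to name are C9-O2 and S1-C4, which break, and C9-N7 and C4-O2, which stay and gain in order. The step drawn here, read from left to right, is a loss of carbon dioxide from a 1,3,4-oxathiazol-2-one to a nitrile sulfide.

Take the reactant, `N#Cc1ccc(-c2cccc(-[c:9]3[n:7][s:1][c:4](=O)[o:2]3)c2)cc1`, part by part. Its heterocycle is a five-membered ring. Go round it from the carbon that bears the aryl group: C9 is bonded to N7, N7 to S1, S1 to C4, C4 to O2, and O2 back to C9. C4 also bears an oxygen outside the ring through a double bond, so it is a carbonyl carbon. That oxygen carries no label, and it stays on C4 in the product.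

C9 bears a phenyl ring. The two ring positions next to that link carry hydrogen atoms. Meta to the link sits a second phenyl ring, and this second ring has a cyano group para to its own link. N7, S1 and O2 carry no substituent at all: each has just its two ring neighbours. So the groups at the reacting atoms are few: an aryl group on C9 and the carbonyl oxygen on C4.

Now cut the ring at the two breaking bonds, C9-O2 and S1-C4. The ring falls into two molecules. One holds C4, O2 and the carbonyl oxygen. C4 then has two oxygen neighbours and no other, and C4-O2 rises to a double bond. That molecule is `O=C=O`. The other molecule keeps the chain of C9, N7 and S1 on the phenyl ring, and it is `N#Cc1ccc(-c2cccc([C:9]#[N+:7][S-:1])c2)cc1`. In it C9-N7 rises to a triple bond, N7 stays bonded to S1, N7 bears a formal plus charge and S1 a formal minus charge. The biphenyl frame and its cyano group are drawn the same on both sides of the arrow. One molecule goes in and two come out.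

At B3LYP-D3(BJ)/def2-SVP in the gas phase: electronic energies, counted from the minimum at the reactant end of the path; a bond's progress is the share made of its change in Wiberg bond order between the path's two ends. 34.1 kcal/mol is the barrier, +8.5 kcal/mol the reaction energy. The saddle point has C9-O2 at 2.05 Å (bond order 0.27) and S1-C4 at 2.20 Å (bond order 0.52). There the two breaking bonds have come 62% of their way on the mean; in its class, 44 steps computed alike, the median is 62% and eight of ten lie between 61% and 63%: this step lies at that median. These steps split at their median reaction energy, +8.6 kcal/mol: the less uphill half has its saddle points at a median of 62%, the other half at 62%: within a point of each other: in this class the two halves do not part; this step is of the less uphill half. Beside two other classes computed alike, from the most downhill on, each with its median reaction energy and the median of how far the bonds have come at its saddle points: 233 steps of the kind a 1,3-dipolar cycloaddition of a diazo compound to an alkyne: -44.0 kcal/mol, 27%; 162 steps of the kind a [3,3]-sigmatropic rearrangement of an allylic cyanate or thiocyanate to an isocyanate or isothiocyanate: -29.8 kcal/mol, 38%; this step's own class, 44 steps: +8.6 kcal/mol, 62%. In 100 of every 100 steps of this step's class the bond that stands in C9-O2's place is further along at the saddle point than the one in S1-C4's, in 0 the other way round; in 0 the two are level or no call can be made; in this step C9-O2 is the further along. A next step of this step's class has one point to allow for around the class's median: eight of ten or more of its steps keep within that. On the same geometries the more reliable ωB97M-V/def2-TZVP gives this step a barrier of 41.8 kcal/mol and a reaction energy of +17.7 kcal/mol. At ωB97M-V/def2-TZVP the median reaction energy for this step's class would be about +18 kcal/mol in place of +8.6 kcal/mol.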